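Which bonds have to be made and broken in `O=[C:6]=[C:2](Oc1ccccc1)/[CH:4]=[CH:1]\[CH:7]=[CH2:9]>>O=[C:6]1[CH2:9][CH:7]=[CH:1][CH:4]=[C:2]1Oc1ccccc1`?

The one bond to be made is C6-C9. C6-C2, C4-C1 and C7-C9 each drop to a single bond, and C2-C4 and C1-C7 each rise to a double bond. As drawn, from left to right, this step is a six-electron ring closure of a dienylketene to a cyclohexa-2,4-dienone.

No bond breaks outright here: C6-C2, C4-C1 and C7-C9 each keep a single bond between their atoms. The reactant `[CH2:9]=[CH:7]/[CH:1]=[CH:4]\[C:2](=[C:6]=O)Oc1ccccc1` is an open chain with a ketene at one end and a methylene end at the other. C6 is the ketene's central carbon, double-bonded to the oxygen and to C2. C2 bears the phenoxy group through its oxygen. C4 and C1 share a double bond, drawn with C2 and C7 cis across it, and C9 is the methylene carbon at the far end of the chain.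

The product `O=[C:6]1[CH2:9][CH:7]=[CH:1][CH:4]=[C:2]1Oc1ccccc1` is a cyclic ketone, and its new ring holds six carbons. In it, C6 is the ketone carbon, bonded to C2 and C9. C9 is a ring methylene standing between C6 and C7. The phenoxy-bearing C2 is a ring alkene carbon next to the ketone carbon.

Each reaction energy is taken between the reactant and the product, each at its lowest located minimum; the two levels differ in how the energy is computed, not in the structures: the geometries are those of B3LYP-D3(BJ)/def2-SVP; electronic energies in the gas phase are used throughout. This step's reaction energy is -36.1 kcal/mol at B3LYP-D3(BJ)/def2-SVP and -32.6 kcal/mol at B3LYP-D3(BJ)/def2-TZVP; that is a shift of +3.5 kcal/mol. Among the 127 steps counted for this class, the median shift is +3.3 kcal/mol and eight of ten fall between +2.5 kcal/mol and +4.2 kcal/mol; this step, one of those counted, lies inside that span. On a further step of the class, its reaction energy at B3LYP-D3(BJ)/def2-SVP plus 3.3 kcal/mol stands for the one at B3LYP-D3(BJ)/def2-TZVP, allowing 0.9 kcal/mol, that span's farthest reach from its median; such a margin covers the move from one level to the other and says nothing of the error left at the second. This step by the rule: -36.1 kcal/mol plus 3.3 kcal/mol comes to -32.8 kcal/mol, where B3LYP-D3(BJ)/def2-TZVP gives -32.6 kcal/mol, 0.2 kcal/mol away, inside the margin.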